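A: Start with the drawing, `C[n:1]1[nH][c:8](O)[c:6](N)[c:7]1=[O:3]`. It is a five-membered ring with two adjacent nitrogens. N1 carries a methyl group and is bonded to the carbonyl carbon C7, whose oxygen is O3. C6 bears an amino group and sits between C7 and C8. C8 bears a hydroxyl group and is bonded to the second ring nitrogen, the one with a hydrogen.

B: And the product?

A: `C[N:1]1N[C@@:8]1(O)[C:6](N)=[C:7]=[O:3]`. N1-C7 breaks and N1-C8 forms. N1, its neighbour nitrogen and C8 then make a three-membered ring, and C7 is left as the central carbon of a ketene unit attached through C6. The reacting atoms N1, C7, C6 and C8 form a ring of four atoms at the transition state.

B: What would one expect from the structures alone?

A: The forecaster reasoned that cleaving the amide-type link from N1 to the carbonyl carbon gives up the stabilisation of the delocalised ring. The forecaster judged the three-membered ring and the ketene to be high in energy, so it expected a very high barrier. From that the forecaster inferred that the transition state would lie late, close to the product.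

B: And the sequence?

A: The forecaster argued that N1 could not reach C8 while still properly held by C7. It expected the old bond to stretch and essentially break first, and that N1 would only then swing over and close the small ring. The forecaster pictured two stages through one transition state.

B: Then follow the path. Conventions before anything else.

A: For what comes next, energies are given in electronic energy at B3LYP-D3(BJ)/def2-SVP in the gas phase, unless something else is named, and a barrier is counted from the minimum at the reactant end of the path. Also, bond orders are Wiberg bond orders in the IAO basis.

B: Take a point on the way up and look at the two bonds at N1.

A: The calculation gives a clear reading there: 24% into the stretch of the path in which the bonds change, the electronic energy at B3LYP-D3(BJ)/def2-SVP in the gas phase stands at 69.5 kcal/mol above the minimum at the reactant end of the path; N1-C8 is 2.01 Å long (bond order 0.12), N1-C7 is 1.63 Å long (0.76).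

B: How high is the top?

A: The calculation gives a barrier of 83.5 kcal/mol in electronic energy above the minimum at the reactant end of the path at B3LYP-D3(BJ)/def2-SVP in the gas phase. With the second functional on the same geometry it gives a barrier of 81.0 kcal/mol in electronic energy above the minimum at the reactant end of the path at ωB97M-V/def2-TZVP//B3LYP-D3(BJ)/def2-SVP in the gas phase.

B: Against the estimate?

A: On the height, the blind forecast of 66.0 kcal/mol for the barrier in electronic energy above the minimum at the reactant end of the path at B3LYP-D3(BJ)/def2-SVP in the gas phase came out 17.5 kcal/mol too low.

B: Where on the path does that top lie?

A: By the calculation, the transition state comes at 44% of the stretch of the path in which the bonds change. On its position, the blind forecast that the transition state would be late does not hold: judged by how far the bond changes have come, the transition state is central.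

B: Which of the two bonds at N1 is further along there?

A: By the calculation, N1-C8 and N1-C7 are about equally far along at the transition state. On the sequence, the blind forecast that N1-C7 would change before N1-C8 along the path does not hold: along the path N1-C8 and N1-C7 change together.

B: Is there any division of the path into parts?

A: On the shape, the forecast that the path would run in two stages does not hold: the path has a single stage.

B: Finish at the product end. What do the new ring bond and the old link to C7 look like, and where does the energy stand?

A: At that end of the calculated path, 99% into the stretch of the path in which the bonds change, the electronic energy at B3LYP-D3(BJ)/def2-SVP in the gas phase stands at 67.9 kcal/mol above the minimum at the reactant end of the path; N1-C8 is 1.43 Å long (bond order 0.92), N1-C7 is 2.37 Å long (0.10).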